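Bonds to make, reading `CC(C)/[CH:4]=[S+:7]/[O-:2].C[C:5](c1ncco1)=[CH2:9]>>CC(C)[C@H:4]1[S:7][O:2][C@@:5](C)(c2ncco2)[CH2:9]1`: C4-C9 and O2-C5, two new bonds between the partners. The step drawn here, read from left to right, is a 1,3-dipolar cycloaddition of a sulfine (a thiocarbonyl oxide) to an alkene.

Start with the left-hand partner, the sulfine `CC(C)/[CH:4]=[S+:7]/[O-:2]`. Its three reacting atoms run in a chain: C4, S7, O2. C4 carries one hydrogen and an isopropyl group and is double-bonded to S7. S7 has the formal plus charge, O2 has the formal minus charge, and the two are joined by a single bond as drawn. The isopropyl group and O2 are drawn on opposite sides of the C4-S7 double bond.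

The other partner, the alkene `C[C:5](c1ncco1)=[CH2:9]`, brings two reacting atoms. C9 is its methylene end, with two hydrogens. C5 is the substituted end: it carries a methyl group and an oxazole ring, attached through the ring carbon that stands between the ring nitrogen and the ring oxygen. The atoms of that ring and of the isopropyl group carry no labels; the bond changes as drawn lie elsewhere.

Pairing up the ends: the carbon end of the sulfine, C4, meets the methylene end C9, and the oxygen end, O2, meets the substituted end C5. C4-S7 drops to a single bond, and C9-C5 drops to a single bond.

New in the product `CC(C)[C@H:4]1[S:7][O:2][C@@:5](C)(c2ncco2)[CH2:9]1`: a saturated five-membered ring of C4, S7, O2, C5 and C9, with sulfur and oxygen neighbours, and formal charges gone. C4 now bears the isopropyl group and one hydrogen inside that ring, C5 the methyl group and the oxazole ring, and both are stereocentres with their configurations drawn.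

On geometries from B3LYP-D3(BJ)/def2-SVP throughout: electronic energies in the gas phase, with barriers from the complex of the two partners. Counted from the separated molecules this step's barrier at B3LYP-D3(BJ)/def2-SVP is 1.1 kcal/mol: the two first bind to a complex 8.9 kcal/mol below them, and it is from that complex that the climb to the saddle point starts; so the barriers here count from it. The depth of the complex is no sharp number here: in a double-zeta basis close partners borrow each other's basis functions, and that lowers both the complex and the transition state by a few kcal/mol against the separated molecules. The barrier of this step: 10.0 kcal/mol at B3LYP-D3(BJ)/def2-SVP; 14.7 kcal/mol at B3LYP-D3(BJ)/def2-TZVP; the move, +4.7 kcal/mol. In its class, 450 steps computed alike, the same change comes to +5.7 kcal/mol in the median and to between +4.5 kcal/mol and +6.9 kcal/mol in eight of ten: this step lies inside that span. What to allow for on a next step of this class computed alike: 1.2 kcal/mol around the barrier at B3LYP-D3(BJ)/def2-SVP with the class's median added, as in eight of ten or more of these steps. For this step the sum is 15.7 kcal/mol and the barrier at B3LYP-D3(BJ)/def2-TZVP 14.7 kcal/mol: 1.0 kcal/mol apart, within the allowance; taken as it is, the barrier at B3LYP-D3(BJ)/def2-SVP misses that at B3LYP-D3(BJ)/def2-TZVP by 4.7 kcal/mol; this step is itself among the 450 steps counted.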